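`C[C:3](C)([CH2:2]C1CC1)[N+:7](C)(C)[O-:9]`

Notes to self, reading the groups off the drawing. C3 carries two methyl groups and N7, while C2, right next to it, carries the cyclopropyl group and H2. N7 is a cationic nitrogen with two methyl groups of its own and the anionic oxygen O9. The step as drawn: `C[C:3](C)([CH2:2]C1CC1)[N+:7](C)(C)[O-:9]>>C[C:3](C)=[CH:2]C1CC1.C[N:7](C)[OH:9]`. The step drawn here, read from left to right, is a Cope elimination.

The left side is a single molecule, an amine oxide, with its formal charges on neighbouring atoms: plus on N7, minus on O9. The whole molecule is neutral. The reacting atoms make one chain in the drawing: H2, C2, C3, N7, O9. H2 and O9 sit at the two ends of that chain, and C3-N7 is the link in its middle.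

The right side has two separate molecules. One is a hydrocarbon, an alkene with C2 and C3 as its double-bond carbons. The other is a neutral hydroxylamine built around N7 and O9, with the former H2 now on the oxygen. Comparing the two sides, H2-O9 is the new bond. H2-C2 is lost, and C3-N7 breaks, which is what separates the two molecules. C2-C3 rises to a double bond. The formal charges on N7 and O9 are gone on the product side.

The geometries, the harmonic frequencies and the energies all come from one level, B3LYP-D3(BJ)/def2-SVP in the gas phase; in this class one molecule becomes two; for both reaction energies the reactant side's energy is taken off the product side's: a difference between the separate, relaxed molecules of the two sides; each species counts as an ideal gas at 1 atm, 298.15 K; what is called the entropy term is minus the temperature times the change of entropy: plus where entropy is lost, minus where it is gained. This step's reaction energy: 1.0 kcal/mol in electronic energy, -16.7 kcal/mol in free energy; the correction is -17.7 kcal/mol. The entropy term alone comes to -14.9 kcal/mol: two molecules move and turn freely where one did, and what was vibration is now free motion; zero-point energy and thermal enthalpy make up the other -2.8 kcal/mol of the correction. Across all classes, over 8,900 computed steps in which one molecule becomes two (none larger than 27 non-hydrogen atoms), the corrections centre on a median of -15.2 kcal/mol, with four in five between -17.1 kcal/mol and -13.4 kcal/mol; so the rule by the count of molecules reads, for a step of no known class: its electronic reaction energy less 15.2 kcal/mol, with 1.9 kcal/mol as the margin. That margin comes from the steps counted, most of which lose a small molecule, and does not hold for every class: many steps that split a molecule take off about 18 kcal/mol. -17.2 kcal/mol is the median correction of 86 counted steps of this one class; four in five of them lie from -18.5 kcal/mol to -16.3 kcal/mol; this step's own correction lies inside that range. To estimate the reaction energy in free energy of a further step of this class, take 17.2 kcal/mol off its electronic reaction energy and allow a margin of 1.3 kcal/mol, and at least four in five of the counted corrections lie that near the median; such a margin covers the correction alone and says nothing of how accurate either reaction energy is. For this step the count of molecules alone leads to -14.2 kcal/mol, the calculation to -16.7 kcal/mol: a gap of 2.5 kcal/mol, outside the count's margin of 1.9 kcal/mol. By the class's rule the estimate is 1.0 kcal/mol less 17.2 kcal/mol, or -16.2 kcal/mol: a gap of 0.5 kcal/mol to the computed -16.7 kcal/mol, inside that rule's margin of 1.3 kcal/mol; the nearer estimate is the class's.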